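`N#C/[CH:3]=[CH:8]/[CH:2]=[CH2:1].C1CC[C:5](=[S:7])CC1`

C1-C5 and C3-S7 are the two bonds to be made in `N#C/[CH:3]=[CH:8]/[CH:2]=[CH2:1].C1CC[C:5](=[S:7])CC1>>N#C[C@@H:3]1[CH:8]=[CH:2][CH2:1][C:5]2(CCCCC2)[S:7]1`. C1 is the methylene end of the diene, and C3, at its other end, bears the cyano group. C5 is the thiocarbonyl carbon of the cyclohexane ring, and S7 is its sulfur. Of the bonds already drawn, none is lost: C1-C2 drops to a single bond, C8-C3 drops to a single bond, C5-S7 drops to a single bond, and C2-C8 rises to a double bond. The step drawn here, read from left to right, is a hetero-Diels-Alder reaction of a diene with a thiocarbonyl compound.

How high does the saddle point of this step lie, and what does that height depend on? Unless something else is named, an energy here is an electronic energy at ωB97M-V/def2-TZVP on geometries from B3LYP-D3(BJ)/def2-SVP in the gas phase and a barrier is counted from the separated molecules. On that footing, the step has a 15.7 kcal/mol barrier at ωB97M-V/def2-TZVP//B3LYP-D3(BJ)/def2-SVP in the gas phase, in electronic energy, above the separated molecules.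

Is the pair of free molecules the one place to start counting? The two partners also form a complex, and the minimum at the reactant end of the path is a starting point of its own. Taken from there, the same saddle point carries a 19.4 kcal/mol barrier at ωB97M-V/def2-TZVP//B3LYP-D3(BJ)/def2-SVP in the gas phase, in electronic energy, above the complex of the two partners.

What separates these two zeros at the level of the geometries? Counted from the complex of the two partners the barrier in electronic energy at B3LYP-D3(BJ)/def2-SVP in the gas phase is 5.3 kcal/mol higher than counted from the separated molecules. The depth of the complex is no sharp number here: in a double-zeta basis close partners borrow each other's basis functions, and that lowers both the complex and the transition state by a few kcal/mol against the separated molecules.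

Now hold the structures still and change the method. What happens to the barrier? One set of structures, the saddle point and the minima on both sides as optimised at B3LYP-D3(BJ)/def2-SVP, gives a barrier in electronic energy above the separated molecules in the gas phase of 9.1 kcal/mol at B3LYP-D3(BJ)/def2-SVP, 13.4 kcal/mol at M06-2X/6-311+G(d,p), 14.9 kcal/mol at M06-2X/def2-TZVP, 18.1 kcal/mol at ωB97X-D/def2-TZVP and 15.7 kcal/mol at ωB97M-V/def2-TZVP. Each of three of these can be set against the geometry's own level. For the first, in electronic energy in the gas phase, the change from B3LYP-D3(BJ)/def2-SVP to M06-2X/6-311+G(d,p)//B3LYP-D3(BJ)/def2-SVP raises the barrier, counted from the separated molecules, by 4.3 kcal/mol. For the second, in electronic energy in the gas phase, the change from B3LYP-D3(BJ)/def2-SVP to M06-2X/def2-TZVP//B3LYP-D3(BJ)/def2-SVP raises the barrier, counted from the separated molecules, by 5.8 kcal/mol. For the third, in electronic energy in the gas phase, the change from B3LYP-D3(BJ)/def2-SVP to ωB97X-D/def2-TZVP//B3LYP-D3(BJ)/def2-SVP raises the barrier, counted from the separated molecules, by 9.0 kcal/mol.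

What does a surrounding continuum do to the count? Four such calculations remain. In the first, going from the gas phase to a conductor-like polarizable continuum model of acetonitrile at B3LYP-D3(BJ)/def2-SVP, in electronic energy, moves the barrier, counted from the separated molecules, by 0.9 kcal/mol: the two values count as about the same. In the second, going from the gas phase to the SMD (solvation model based on density) continuum model of acetonitrile at B3LYP-D3(BJ)/def2-SVP, in electronic energy, raises the barrier, counted from the separated molecules, by 1.6 kcal/mol. In the third, going from the gas phase to a conductor-like polarizable continuum model of toluene at B3LYP-D3(BJ)/def2-SVP, in electronic energy, moves the barrier, counted from the separated molecules, by 0.6 kcal/mol: the two values count as about the same. In the fourth, going from the gas phase to the SMD (solvation model based on density) continuum model of toluene at B3LYP-D3(BJ)/def2-SVP, in electronic energy, raises the barrier, counted from the separated molecules, by 1.8 kcal/mol.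

Where does the step lead once the new ring has closed? The path has a -23.0 kcal/mol reaction energy at B3LYP-D3(BJ)/def2-SVP in the gas phase, in electronic energy, between the minima at the two ends of the path. The step ends with a -28.4 kcal/mol reaction energy at ωB97M-V/def2-TZVP//B3LYP-D3(BJ)/def2-SVP in the gas phase, in electronic energy, between the minima at the two ends of the path.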